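Question: for the step `C/[CH:1]=[CH:3]/[CH:4]=[CH2:8].COC(=O)OC[CH:5]=[O:6]>>COC(=O)OC[C@@H:5]1[CH2:8][CH:4]=[CH:3][C@H:1](C)[O:6]1`, how high is the barrier at each level of theory when the structures stay as optimised, and how far does each value lie from the one at the level that gave those structures?

Two new bonds have to be made, C8-C5 and C1-O6, and no bond is drawn as breaking outright. C5-O6 drops to a single bond, C8-C4 drops to a single bond and C3-C1 drops to a single bond, while C4-C3 rises to a double bond. The drawn product therefore holds a ring of six atoms: O6, C1, C3, C4, C8 and C5. C1 carries the methyl group and C5 carries the side chain with the carbonate. The step drawn here, read from left to right, is a hetero-Diels-Alder reaction of a diene with a heterodienophile. At the saddle point the reacting atoms form a ring of six atoms, and the shape is endo. The saddle point and the minima on both sides were optimised at B3LYP-D3(BJ)/def2-SVP, and every other level is a single point on those geometries. The level is B3LYP-D3(BJ)/def2-SVP in the gas phase, the energies are given in electronic energy and a barrier is counted from the separated molecules, unless something else is named.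

How high is the barrier at the optimisation level, and what do the other levels give on the same structures? The optimised saddle point has a 13.8 kcal/mol barrier in electronic energy above the separated molecules at B3LYP-D3(BJ)/def2-SVP in the gas phase. The single points come here functional by functional, and within a functional basis set by basis set. The first single point brings a 22.4 kcal/mol barrier in electronic energy above the separated molecules at B3LYP/def2-SVP//B3LYP-D3(BJ)/def2-SVP in the gas phase. The second comes to a 17.1 kcal/mol barrier in electronic energy above the separated molecules at ωB97X-D/def2-SVP//B3LYP-D3(BJ)/def2-SVP in the gas phase. The third stands at a 20.6 kcal/mol barrier in electronic energy above the separated molecules at ωB97X-D/def2-TZVP//B3LYP-D3(BJ)/def2-SVP in the gas phase. The fourth returns an 18.8 kcal/mol barrier in electronic energy above the separated molecules at ωB97X-D/6-311+G(d,p)//B3LYP-D3(BJ)/def2-SVP in the gas phase.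

What energy separates the two reactant molecules from the closed ring of the product? The optimised minima have a reaction energy of -29.0 kcal/mol in electronic energy between the separate, relaxed molecules of the two sides at B3LYP-D3(BJ)/def2-SVP in the gas phase. The first single point brings a reaction energy of -22.6 kcal/mol in electronic energy between the separate, relaxed molecules of the two sides at B3LYP/def2-SVP//B3LYP-D3(BJ)/def2-SVP in the gas phase. The second comes to a reaction energy of -34.6 kcal/mol in electronic energy between the separate, relaxed molecules of the two sides at ωB97X-D/def2-SVP//B3LYP-D3(BJ)/def2-SVP in the gas phase. The third stands at a reaction energy of -28.7 kcal/mol in electronic energy between the separate, relaxed molecules of the two sides at ωB97X-D/def2-TZVP//B3LYP-D3(BJ)/def2-SVP in the gas phase. The fourth returns a reaction energy of -29.8 kcal/mol in electronic energy between the separate, relaxed molecules of the two sides at ωB97X-D/6-311+G(d,p)//B3LYP-D3(BJ)/def2-SVP in the gas phase.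

How far does each single point lie from the barrier at the optimisation level? Taking the levels in the same order, from B3LYP-D3(BJ)/def2-SVP to B3LYP/def2-SVP//B3LYP-D3(BJ)/def2-SVP the barrier, counted from the separated molecules, rises by 8.6 kcal/mol; both barriers are in electronic energy in the gas phase. For the second single point, from B3LYP-D3(BJ)/def2-SVP to ωB97X-D/def2-SVP//B3LYP-D3(BJ)/def2-SVP the barrier, counted from the separated molecules, rises by 3.3 kcal/mol; both barriers are in electronic energy in the gas phase. For the third, from B3LYP-D3(BJ)/def2-SVP to ωB97X-D/def2-TZVP//B3LYP-D3(BJ)/def2-SVP the barrier, counted from the separated molecules, rises by 6.8 kcal/mol; both barriers are in electronic energy in the gas phase. For the fourth, from B3LYP-D3(BJ)/def2-SVP to ωB97X-D/6-311+G(d,p)//B3LYP-D3(BJ)/def2-SVP the barrier, counted from the separated molecules, rises by 5.0 kcal/mol; both barriers are in electronic energy in the gas phase.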